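`C[C:7]#[N+:3][CH2-:1].c1ccc([C:6]#[CH:5])nc1>>C[C:7]1=[N:3][CH2:1][CH:5]=[C:6]1c1ccccn1`

`C[C:7]#[N+:3][CH2-:1].CC[C:6]#[CH:5]>>CC[C:6]1=[CH:5][CH2:1][N:3]=[C:7]1C`

The pair shown is made of two reactions of a single class: each time, from left to right as drawn, a 1,3-dipolar cycloaddition of a nitrile ylide to an alkyne.

Same in both: the left-hand side holds the one nitrile ylide, a chain of methyl-bearing C7, then N3, then the methylene end C1, with C7 triple-bonded to N3, a plus charge on N3 and a minus charge on C1. Its partner each time is a terminal alkyne, C5 bearing hydrogen and C6 bearing the group. The right-hand side of each reaction is one molecule that contains both partners. Each product has a five-membered ring with one nitrogen in it. Two new bonds close that ring, the same two in both members: C7-C6 forms and C1-C5 forms. C6-C5 drops from a triple to a double bond. The triple bond between C7 and N3 is drawn as a double bond on the right, and the formal charges are gone. Now the one change between the members. In the 2-pyridyl member C6 carries a 2-pyridyl ring, bonded through the ring carbon next to the pyridine nitrogen; in the ethyl member C6 carries an ethyl group, bonded through its methylene carbon. So the group sits directly on an atom whose bonds change, on the alkyne at left and on the ring at right.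

Reaction energies are ranked with their signs, the more negative being the lower, and not ranked at 1.0 kcal/mol or less apart; for both members the reaction energy is taken between the separate, relaxed molecules of the two sides, right-hand side less left-hand side; the four reaction energies are electronic energies, computed at B3LYP-D3(BJ)/def2-SVP; the structures of reactants and products were optimised once, in the gas phase, and both media use them.

In the gas phase, -96.1 kcal/mol is computed as the reaction energy of the 2-pyridyl member, -93.1 kcal/mol as that of the ethyl member: the 2-pyridyl member is lower in reaction energy by 3.0 kcal/mol.

In a conductor-like polarizable continuum model of acetonitrile the reaction energy of the 2-pyridyl member is -94.4 kcal/mol and that of the ethyl member -92.2 kcal/mol: a difference of 2.2 kcal/mol, and the 2-pyridyl member lies lower.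

The ethyl member's reaction energy less the 2-pyridyl member's equals the energy of an exchange on paper, in which the ethyl member's reaction runs forwards and the 2-pyridyl member's backwards.

The step from the gas phase to the conductor-like model of acetonitrile changes the reaction energy of the 2-pyridyl member by +1.7 kcal/mol and that of the ethyl member by +0.9 kcal/mol; with its sign, the difference is +3.0 kcal/mol before and +2.2 kcal/mol after the change, 0.8 kcal/mol apart.

From 305 reactions of this class 330 pairs were formed and counted: this change of medium shifts a reaction energy by 1.0 kcal/mol and the difference within a pair by 0.3 kcal/mol, median sizes; in eight pairs out of ten the difference changes by at most 0.6 kcal/mol; for the 193 pairs that can be ranked in the gas phase, the ranking in the conductor-like model of acetonitrile is the same in 177, reversed in none and too close to call in 16; this pair was itself counted for the class.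

Looking ahead to the next pair of this class, the difference in the gas phase is kept as the estimate in the conductor-like model of acetonitrile, with 0.6 kcal/mol either way covering eight cases out of ten; the lower member stays the lower in 177 of 193 pairs that can be ranked; single reaction energies are shifted at least twice as much, 1.0 kcal/mol against 0.3 kcal/mol in the median; the counts compare one setting with the other and give no verdict on the continuum model.

This pair's own difference changes by 0.8 kcal/mol between the two settings, outside the rule's 0.6 kcal/mol; and the 2-pyridyl member keeps the lower reaction energy from the gas phase to the conductor-like model of acetonitrile.

How often such an estimate holds was counted on some computed cases of the class; for further cases it may hold less often.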